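`OC/[C:3](=[CH:4]\CCC[CH:1]=[CH2:6])[CH:9]=[CH2:2]`

The question is what happens, bond by bond and in energy, when the open-chain alcohol below closes to a fused bicycle.

C3 carries a hydroxymethyl group. It is joined by a double bond to C4 and by a single bond to C9, and C9 is double-bonded to the methylene end C2. C4 bears a chain of three methylene groups that ends at C1, and C1 is double-bonded to the methylene end C6. C4 and C1 each carry one hydrogen; C2 and C6 each carry two. The four atoms C4, C3, C9 and C2 thus make up two double bonds joined by a single bond, and C1 and C6 make up a third double bond, tied to the first two by the chain.

With these labels, the reaction as drawn is `OC/[C:3](=[CH:4]\CCC[CH:1]=[CH2:6])[CH:9]=[CH2:2]>>OC[C:3]1=[CH:9][CH2:2][CH2:6][C@H:1]2CCC[C@H:4]21`. As drawn, from left to right, this step is an intramolecular Diels-Alder reaction.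

Two bonds form: C4-C1 and C2-C6. C3-C9 rises to a double bond. C4-C3 drops to a single bond, and so do C9-C2 and C1-C6. In the product as drawn, a five-membered ring is fused to a six-membered ring that holds one double bond, and the hydroxymethyl group sits on that double bond.

The structures leave open how high the barrier is and where along the path the transition state lies. Unless something else is named, barriers are counted from the minimum at the reactant end of the path and given in electronic energy, in the gas phase, at B3LYP-D3(BJ)/def2-SVP. Bond orders are Wiberg bond orders in the IAO basis.

Look at C4-C1 and C2-C6, the two bonds that form: once 24% of the stretch of the path in which the bonds change lies behind, the electronic energy at B3LYP-D3(BJ)/def2-SVP in the gas phase has come to 15.1 kcal/mol above the minimum at the reactant end of the path; C4-C1 measures 2.53 Å (bond order 0.12), C2-C6 measures 2.42 Å (0.16).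

How high is the barrier? The calculation gives a 19.2 kcal/mol barrier at B3LYP-D3(BJ)/def2-SVP in the gas phase, in electronic energy, above the minimum at the reactant end of the path. Beside it stands a 24.4 kcal/mol barrier at ωB97M-V/def2-TZVP//B3LYP-D3(BJ)/def2-SVP in the gas phase, in electronic energy, above the minimum at the reactant end of the path.

Where does the transition state lie? The transition state comes at 44% of the stretch of the path in which the bonds change.

How far have the bond changes come there? Judged by how far the bond changes have come at the transition state, 35% on average (under 40% early, over 60% late), the transition state is early; the per cent of the stretch says where it lies on the way, which is another measure. The path has a single stage. At the saddle point the ring fusion is cis.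

Now look at C4-C1 and C2-C6 again: once 98% of the stretch of the path in which the bonds change lies behind, the electronic energy at B3LYP-D3(BJ)/def2-SVP in the gas phase has come to 24.4 kcal/mol below the minimum at the reactant end of the path; C4-C1 measures 1.73 Å (bond order 0.90), C2-C6 measures 1.59 Å (0.97).

The path goes on beyond the point at 98% of that stretch: the energy there is still 15.4 kcal/mol above the minimum at the product end of the path. The step has a -39.8 kcal/mol reaction energy at B3LYP-D3(BJ)/def2-SVP in the gas phase, in electronic energy, between the minima at the two ends of the path.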